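`C[C:2]1=[C:10](c2ccc(Cl)cc2)[O:9][C:5](=[O:3])[C:6]1=[O:4]`

The substrate is drawn as a five-membered ring, and its groups are easy to place. C2 carries a methyl group, C10 carries a chlorophenyl group, and these two carbons share the ring double bond. O9 is the ring oxygen, joined to C10 on one side and to the carbonyl carbon C5 on the other. C5 holds O3 as its carbonyl oxygen. Its other ring neighbour is C6, a second carbonyl carbon, which holds O4 and closes the ring by its link to C2.

The reaction as drawn is `C[C:2]1=[C:10](c2ccc(Cl)cc2)[O:9][C:5](=[O:3])[C:6]1=[O:4]>>C[C:2]([C:10](c1ccc(Cl)cc1)=[O:9])=[C:6]=[O:4].[C-:5]#[O+:3]`. The step drawn here, read from left to right, is a loss of carbon monoxide from a furan-2,3-dione to an alpha-oxoketene.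

Two bonds break, O9-C5 and C5-C6, and C5 leaves with O3 as carbon monoxide. In the remaining chain, O9-C10 rises to a double bond, C2-C10 drops to a single bond, and C6-C2 rises to a double bond; in the departing carbon monoxide, C5-O3 rises to a triple bond.

The forecaster reasoned that C5-C6 would be weak as a link between two carbonyl carbons. It expected O9 to keep hold of a partly detached C5 through its lone pair. It thought that C5-C6 would stretch first and that O9-C5 would stay close to intact until past the saddle point. The forecaster concluded that the path would run in two stages. The forecaster pictured a central transition state. The forecaster reasoned that the ring should open on heating, and it expected a barrier to match.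

Now follow the two breaking bonds along the path. Unless the sentence names something else, read every energy as electronic energy at B3LYP-D3(BJ)/def2-SVP in the gas phase and every barrier as measured from the minimum at the reactant end of the path. Charges are IAO charges and bond orders are Wiberg bond orders in the IAO basis.

For O9-C5 and C5-C6, 2% of the way along the stretch of the path in which the bonds change, the electronic energy at B3LYP-D3(BJ)/def2-SVP in the gas phase lies 7.8 kcal/mol above the minimum at the reactant end of the path; O9-C5 measures 1.46 Å (bond order 0.90), C5-C6 measures 1.62 Å (0.84).

Where does the transition state lie? 54% of the stretch of the path in which the bonds change lies before the transition state. The blind forecast that the transition state would be central does not hold: the two breaking bonds have made 73% of their change in bond order at the transition state, on average: by that measure (under 40% early, over 60% late) it is late; where it lies on the way, in per cent of the stretch, is another measure.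

How high is that saddle point? The calculation returns a 33.1 kcal/mol barrier at ωB97M-V/def2-TZVP//B3LYP-D3(BJ)/def2-SVP in the gas phase, in electronic energy, above the minimum at the reactant end of the path. Beside it stands a 35.7 kcal/mol barrier at B3LYP-D3(BJ)/def2-SVP in the gas phase, in electronic energy, above the minimum at the reactant end of the path. The blind forecast of 33.0 kcal/mol for the barrier in electronic energy above the minimum at the reactant end of the path at B3LYP-D3(BJ)/def2-SVP in the gas phase proved 2.7 kcal/mol too low.

Do O9-C5 and C5-C6 change together or one after the other? The blind forecast that C5-C6 would change before O9-C5 along the path does not hold: along the path O9-C5 changes before C5-C6. O9-C5 reaches half of its change at 26% of the stretch of the path in which the bonds change, and C5-C6 reaches half of its change at 43% of that stretch. As for the shape of the path, the blind forecast that the path would run in two stages does not hold: along the path the bonds change in one stage.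

For O9-C5 and C5-C6 on the far side of the saddle point, 74% of the way along the stretch of the path in which the bonds change, the electronic energy at B3LYP-D3(BJ)/def2-SVP in the gas phase lies 34.3 kcal/mol above the minimum at the reactant end of the path; O9-C5 measures 2.30 Å (bond order 0.12), C5-C6 measures 2.41 Å (0.14).

The path goes on beyond the point at 74% of that stretch: the energy there is still 8.8 kcal/mol above the minimum at the product end of the path. Last comes a reaction energy of 25.5 kcal/mol at B3LYP-D3(BJ)/def2-SVP in the gas phase, in electronic energy, between the minima at the two ends of the path. On the same geometries the more reliable ωB97M-V/def2-TZVP gives this step a reaction energy of +17.2 kcal/mol.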